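Look first at what sits on the atoms that will react. In `[CH2:9]=[CH:1][CH:2]=[O:3]`, C2 is the carbonyl carbon with O3 doubly bonded to it, C1 is joined to C2, and C9 is a bare methylene end doubly bonded to C1. In `C/[CH:5]=[CH:8]/Sc1ccccc1`, C8 carries the phenylthio group through its sulfur, and C5, at the other end of the double bond, carries a methyl group. Now put the two molecules together: `[CH2:9]=[CH:1][CH:2]=[O:3].C/[CH:5]=[CH:8]/Sc1ccccc1>>C[C@@H:5]1[CH2:9][CH:1]=[CH:2][O:3][C@H:8]1Sc1ccccc1`. The step drawn here, read from left to right, is a hetero-Diels-Alder reaction of a heterodiene with an alkene. The donor group on the alkene sits under the heterodiene's two inner atoms, and the group on the alkene's other carbon points away from them.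

What must change, as drawn? Two bonds form, C9-C5 and O3-C8, and a six-membered ring closes. C1-C2 rises to a double bond. C9-C1 drops to a single bond, C2-O3 drops to a single bond and C5-C8 drops to a single bond.

What would someone holding only these drawings reason? The forecaster reasoned that C8 would be the site stabilised as a cation by its sulfur. The forecaster inferred that C5 should then be the nucleophilic carbon and should attack the terminal carbon C9. On that picture C9-C5 should change before O3-C8, with the oxygen-carbon bond forming at a clear delay. The path should still run in one stage, with no intermediate along it. The forecaster concluded that the transition state should be central, given the gap expected between the two bonds. The forecaster judged that the barrier should be lower than for a purely hydrocarbon case, though it expected a cost in aligning the two partners from their complex.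

Now to the calculation, and to the path from its reactant end. As you walk it, unless the sentence names something else, read every energy as electronic energy at B3LYP-D3(BJ)/def2-SVP in the gas phase and every barrier as measured from the complex of the two partners. Bond orders are Wiberg bond orders in the IAO basis and charges are IAO charges.

Keep your eyes on C9 and C5, and on O3 and C8. 24% of the way along the stretch of the path in which the bonds change, the electronic energy at B3LYP-D3(BJ)/def2-SVP in the gas phase lies 14.8 kcal/mol above the complex of the two partners; C9-C5 measures 2.07 Å (bond order 0.37), O3-C8 measures 2.70 Å (0.08).

Where does the transition state lie? The transition state is reached at 34% of the stretch of the path in which the bonds change.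

How high is that point? The calculation gives a 21.2 kcal/mol barrier at ωB97M-V/def2-TZVP//B3LYP-D3(BJ)/def2-SVP in the gas phase, in electronic energy, above the complex of the two partners. Beside it stands a 16.7 kcal/mol barrier at B3LYP-D3(BJ)/def2-SVP in the gas phase, in electronic energy, above the complex of the two partners. The blind forecast of 18.0 kcal/mol for the barrier in electronic energy above the complex of the two partners at B3LYP-D3(BJ)/def2-SVP in the gas phase lies 1.3 kcal/mol over the calculated value and counts as a hit.

How far have the two forming bonds come at this point? The blind forecast that the transition state would be central does not hold: the two forming bonds have made 36% of their change in bond order at the transition state, on average: by that measure (under 40% early, over 60% late) it is early; where it lies on the way, in per cent of the stretch, is another measure.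

And do C9-C5 and O3-C8 change together or one after the other? The blind forecast that C9-C5 would change before O3-C8 along the path holds: along the path C9-C5 changes before O3-C8. In numbers, C9-C5 reaches half of its change at 31% of the stretch of the path in which the bonds change, and O3-C8 reaches half of its change at 73% of that stretch.

Now look again at O3 and C8. 77% of the way along the stretch of the path in which the bonds change, the electronic energy at B3LYP-D3(BJ)/def2-SVP in the gas phase lies 8.0 kcal/mol above the complex of the two partners; C9-C5 measures 1.59 Å (bond order 0.92), O3-C8 measures 1.99 Å (0.51).

From the point at 77% of that stretch the energy has 31.2 kcal/mol yet to fall to the minimum at the product end of the path. The step has a reaction energy of -23.2 kcal/mol at B3LYP-D3(BJ)/def2-SVP in the gas phase, in electronic energy, between the minima at the two ends of the path.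

How do the bonds change over the whole path? The blind forecast that the path would run in one stage holds: along the path the bonds change in one stage.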